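The groups on the reacting atoms can be read off the reaction as drawn, `Cl/[CH:3]=[CH:7]/[CH:9]=[CH2:4].c1coc(C[CH:1]=[O:5])c1>>Cl[C@H:3]1[CH:7]=[CH:9][CH2:4][C@@H:1](Cc2ccco2)[O:5]1`. A chlorine stands on C3, at one end of the diene, and C4 at the other end is a methylene end. C1 is the aldehyde carbon; it carries a hydrogen and a methylene group that links it to a furan ring. O5 is the aldehyde oxygen.

What changes between the two sides? C4-C1 forms and C3-O5 forms, and a six-membered ring closes that holds O5. C1-O5 drops to a single bond, C7-C3 drops to a single bond, C4-C9 drops to a single bond, and C9-C7 rises to a double bond.

As drawn, from left to right, this step is a hetero-Diels-Alder reaction of a diene with a heterodienophile.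

Where does the geometry come from? The saddle point and the minima on both sides were optimised at B3LYP-D3(BJ)/def2-SVP, and every other level is a single point on those geometries. At the saddle point the reacting atoms form a ring of six atoms, and its shape is endo.

How high is the barrier, and what is the reaction energy? Here the level is B3LYP-D3(BJ)/def2-SVP in the gas phase, energies are told in electronic energy and a barrier is measured from the separated molecules, save where something else is named. The calculation gives a 16.3 kcal/mol barrier in electronic energy above the separated molecules at B3LYP-D3(BJ)/def2-SVP in the gas phase. For the reaction energy it has a -32.4 kcal/mol reaction energy in electronic energy between the separate, relaxed molecules of the two sides at B3LYP-D3(BJ)/def2-SVP in the gas phase.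

What does the dispersion term do to that barrier? At B3LYP-D3(BJ)/def2-SVP, in electronic energy, the D3(BJ) dispersion term lowers the barrier, counted from the separated molecules, by 11.4 kcal/mol. The single point with that term removed comes to a 27.7 kcal/mol barrier in electronic energy above the separated molecules at B3LYP/def2-SVP//B3LYP-D3(BJ)/def2-SVP in the gas phase. Its reaction energy comes to a -24.1 kcal/mol reaction energy in electronic energy between the separate, relaxed molecules of the two sides at B3LYP/def2-SVP//B3LYP-D3(BJ)/def2-SVP in the gas phase.

What comes out when another functional takes over on the same basis set? The single point there gives a 19.7 kcal/mol barrier in electronic energy above the separated molecules at ωB97X-D/def2-SVP//B3LYP-D3(BJ)/def2-SVP in the gas phase. In electronic energy in the gas phase, the change from B3LYP-D3(BJ)/def2-SVP to ωB97X-D/def2-SVP//B3LYP-D3(BJ)/def2-SVP raises the barrier, counted from the separated molecules, by 3.4 kcal/mol. Its reaction energy is a -37.2 kcal/mol reaction energy in electronic energy between the separate, relaxed molecules of the two sides at ωB97X-D/def2-SVP//B3LYP-D3(BJ)/def2-SVP in the gas phase.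

What comes out when that functional stays and the basis set changes? This single point gives a 21.1 kcal/mol barrier in electronic energy above the separated molecules at ωB97X-D/6-311+G(d,p)//B3LYP-D3(BJ)/def2-SVP in the gas phase. In electronic energy in the gas phase, the change from B3LYP-D3(BJ)/def2-SVP to ωB97X-D/6-311+G(d,p)//B3LYP-D3(BJ)/def2-SVP raises the barrier, counted from the separated molecules, by 4.8 kcal/mol. Its reaction energy is a -32.8 kcal/mol reaction energy in electronic energy between the separate, relaxed molecules of the two sides at ωB97X-D/6-311+G(d,p)//B3LYP-D3(BJ)/def2-SVP in the gas phase.

One functional remains, on this same basis set. What does it give? The calculation finds a 20.2 kcal/mol barrier in electronic energy above the separated molecules at M06-2X/6-311+G(d,p)//B3LYP-D3(BJ)/def2-SVP in the gas phase. Its reaction energy is a -34.4 kcal/mol reaction energy in electronic energy between the separate, relaxed molecules of the two sides at M06-2X/6-311+G(d,p)//B3LYP-D3(BJ)/def2-SVP in the gas phase. In electronic energy in the gas phase, the change from B3LYP-D3(BJ)/def2-SVP to M06-2X/6-311+G(d,p)//B3LYP-D3(BJ)/def2-SVP raises the barrier, counted from the separated molecules, by 3.9 kcal/mol.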